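`O=C(c1cccnc1)n1c(-c2cc[c:1]([I:2])cc2)nc2ccccc21.[Cu:4]<-1(<-[n]2ccccc2-c2cccc[n]12)[N:3]1C(CCC1)=O`

The organic partner is an aryl iodide, with iodine I2 bound to ring carbon C1 of a benzene ring, and the step brings it to copper Cu4: `O=C(c1cccnc1)n1c(-c2cc[c:1]([I:2])cc2)nc2ccccc21.[Cu:4]<-1(<-[n]2ccccc2-c2cccc[n]12)[N:3]1C(CCC1)=O>>[Cu:4]<-1([N:3]2C(=O)CCC2)([c:1]2ccc(-c3n(c4ccccc4n3)C(c3cnccc3)=O)cc2)([I:2])<-[n]2c(cccc2)-c2[n]1cccc2`. Para to C1, the same benzene ring is attached to a benzimidazole at the carbon between its two nitrogens, and one of those nitrogens bears a carbonyl group that leads on to a pyridine ring. The step is the cleavage of an aryl-halogen bond at a neutral copper complex, an oxidative addition. In the starting complex Cu4 bears bipyridine and a deprotonated pyrrolidinone. N3 is the ring nitrogen of that lactam, bonded to its carbonyl carbon, and the two pyridine rings of the bipyridine are joined carbon to carbon, each lending its nitrogen to Cu4. The benzimidazole and the pyridine ring of the organic partner stay away from Cu4 in both drawings, and the carbonyl group remains on its benzimidazole nitrogen. In the drawing Cu4-C1 and Cu4-I2 form while C1-I2 breaks. The end drawing places C1, I2, N3 and both bipyridine nitrogens on Cu4.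

The origin of both energies and geometries is OrbMol v2, which is a neural network potential. The drawing leaves several matters open. How do the two partners lie at the start? Which spin state does the complex hold? How far has C1-I2 opened at the transition state, and how much of Cu4-I2 has formed by then? What does the step cost, and where does its end lie?

At the start the two molecules make up one complex. At the start the aryl halide lies beside the complex and is not bound to Cu4, so the barrier holds its whole approach. The complex was taken as a singlet throughout. Along the step, C1-I2 moves from 2.09 Å through 2.39 Å at the saddle point to 3.06 Å. Cu4-C1 is 2.07 Å in the transition structure and 1.90 Å at the end. At the saddle point Cu4-I2 is 2.55 Å, at the end 2.50 Å. The angle C1-Cu4-I2 runs from 61° at the saddle to 87° at the end. The angle N3-Cu4-C1 runs from 93° in the transition state to 83° at the end. At the saddle point Cu4-N3 is 1.97 Å, at the end 1.89 Å.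

OrbMol v2 aims to copy ωB97M-V/def2-TZVPD; a small network taught at that level on similar steps corrected its electronic energies. The electronic energies hold no zero-point energy. The scale is gas-phase electronic energy, from the starting form, if nothing else is said. The path crosses a saddle point 33.0 kcal/mol above the start in electronic energy and carries a free energy barrier of 31.3 kcal/mol at 298 K and one atmosphere (low modes after Grimme). The start is one located arrangement of the partners, in one conformer, which need not be the lowest. The step ends 26.9 kcal/mol above its start in electronic energy. That end sits behind a barrier of 6.1 kcal/mol in electronic energy for the way back. In free energy at 298 K the end lies at 24.0 kcal/mol against the start. Thermal terms were taken from the uncorrected potential. Copper holds one nitrogen of the chelating ligand only loosely at the end of this step.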